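`C=CC[N:7]=[N+:1]=[N-:3].CN(C)/[CH:9]=[CH:2]/C#N`

Five atoms make up the ring in which the bonds change: N7, N1 and N3 of the azide, C9 and C2 of the alkene. The step as drawn is `C=CC[N:7]=[N+:1]=[N-:3].CN(C)/[CH:9]=[CH:2]/C#N>>C=CC[N:7]1[N:1]=[N:3][C@H:2](C#N)[C@H:9]1N(C)C`. The step drawn here, read from left to right, is a 1,3-dipolar cycloaddition of an azide to an alkene.

Now the drawing, atom by atom. N7 carries the allyl group, C9 the dimethylamino group and C2 the cyano group, and N1 stands between N7 and N3. The alkene has its two substituents on different carbons, and C9 and C2 are joined by the double bond. The azide is drawn with a formal plus on N1 and a formal minus on N3; the product is drawn with neither. The labels say which atoms meet: N7-C9 forms and N3-C2 forms, two new bonds. N7-N1 drops to a single bond, and C9-C2 drops to a single bond. N1-N3 is drawn double on both sides of the arrow. The allyl double bond and the cyano group stand unchanged in the drawing. The product holds a five-membered ring, and each of its two ring carbons carries one hydrogen.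

Distances and energies have to come from the calculation. Unless something else is named, an energy here is an electronic energy at B3LYP-D3(BJ)/def2-SVP in the gas phase and a barrier is counted from the complex of the two partners. By bond order is meant the Wiberg bond order in the IAO basis, by charge the IAO charge.

How far is N7 from C9 at the near end of the stretch in which these bonds change, and how far is N3 from C2? Once 4% of the stretch of the path in which the bonds change lies behind, the electronic energy at B3LYP-D3(BJ)/def2-SVP in the gas phase has come to 10.4 kcal/mol above the complex of the two partners; N7-C9 measures 2.55 Å (bond order 0.06), N3-C2 measures 2.53 Å (0.07).

Where on the path does the transition state lie? 43% of the stretch of the path in which the bonds change lies before the transition state. And how high is that saddle point? The calculation arrives at a barrier that comes to 19.8 kcal/mol above the complex of the two partners, in electronic energy at B3LYP-D3(BJ)/def2-SVP in the gas phase. A sceptic wants a second level, and a check there gives a barrier that comes to 23.3 kcal/mol above the complex of the two partners, in electronic energy at ωB97M-V/def2-TZVP//B3LYP-D3(BJ)/def2-SVP in the gas phase.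

Does a place on the path settle the matter, or is there a firmer test for early and late? Early or late is judged here by the bond orders: on average the two forming bonds have come 39% of their way at the transition state (early under 40%, late over 60%), which makes it early; the place on the way, in per cent of the stretch, is a second measure.

Do N7-C9 and N3-C2 change together, or does one run ahead of the other? Along the path N7-C9 lags behind N3-C2. By what margin, bond by bond? N3-C2 reaches half of its change at 43% of the stretch of the path in which the bonds change, and N7-C9 reaches half of its change at 66% of that stretch. And at the saddle point itself, which of the two stands where? At the transition state, N7-C9 is less advanced than N3-C2. The path runs in one stage.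

What do N7-C9 and N3-C2 look like at the far end of the stretch? Once 98% of the stretch of the path in which the bonds change lies behind, the electronic energy at B3LYP-D3(BJ)/def2-SVP in the gas phase has come to 1.0 kcal/mol below the complex of the two partners; N7-C9 measures 1.62 Å (bond order 0.81), N3-C2 measures 1.51 Å (0.95). From the point at 98% of that stretch the energy has 6.9 kcal/mol yet to fall to the minimum at the product end of the path. The calculation gives a reaction energy that comes to -7.9 kcal/mol between the minima at the two ends of the path, in electronic energy at B3LYP-D3(BJ)/def2-SVP in the gas phase.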